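`CC[S@:1](=O)[O:2][CH2:3][C:5]#[C:4]c1ccc(F)cc1`

Five atoms make up the ring in which the bonds change at the transition state: S1, O2, C3, C5 and C4. The step as drawn runs `CC[S@:1](=O)[O:2][CH2:3][C:5]#[C:4]c1ccc(F)cc1>>CC[S:1](=O)(=[O:2])[C:4](c1ccc(F)cc1)=[C:5]=[CH2:3]`. As drawn, from left to right, this step is a [2,3] rearrangement of a propargyl sulfinate to an allenyl sulfone.

What must change around that ring? In the reactant, S1 carries the ethyl group and a doubly bonded oxygen, and it is joined through O2 to the methylene carbon C3. C3 is bonded to C5, and C5 is triply bonded to C4, which bears the fluorophenyl ring. In the product, S1 is bonded to C4, and C3 has parted from O2. C4-S1 forms and C3-O2 breaks. C5-C3 rises to a double bond, O2-S1 rises to a double bond, and C4-C5 goes from a triple bond to a double bond.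

How high is the saddle point, from what zero is that height counted, what happens to it at other levels of theory, and what does a surrounding continuum do to it? The height comes first, and it needs a convention. What follows is electronic energy at ωB97M-V/def2-TZVP on geometries from B3LYP-D3(BJ)/def2-SVP in the gas phase, with each barrier counted from the reactant at its lowest located minimum, wherever nothing else is named. The climb comes out as a barrier of 33.9 kcal/mol at ωB97M-V/def2-TZVP//B3LYP-D3(BJ)/def2-SVP in the gas phase, in electronic energy, above the reactant at its lowest located minimum.

Is there a second zero to count from? The minimum at the reactant end of the path is a starting point of its own. Counted from it, the step has a barrier of 32.4 kcal/mol at ωB97M-V/def2-TZVP//B3LYP-D3(BJ)/def2-SVP in the gas phase, in electronic energy, above the minimum at the reactant end of the path.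

What do other levels give on the same geometries? In the calculation, the barrier in electronic energy above the reactant at its lowest located minimum in the gas phase, always with the saddle point and the minima on both sides as optimised at B3LYP-D3(BJ)/def2-SVP, comes to 34.1 kcal/mol at B3LYP-D3(BJ)/def2-SVP, 40.0 kcal/mol at M06-2X/6-31G(d), 34.2 kcal/mol at ωB97X-D/def2-TZVP and 33.9 kcal/mol at ωB97M-V/def2-TZVP. Taken one at a time, set against B3LYP-D3(BJ)/def2-SVP, M06-2X/6-31G(d)//B3LYP-D3(BJ)/def2-SVP raises the barrier, counted from the reactant at its lowest located minimum, by 5.9 kcal/mol; both barriers are in electronic energy in the gas phase. In the same comparison, set against B3LYP-D3(BJ)/def2-SVP, ωB97X-D/def2-TZVP//B3LYP-D3(BJ)/def2-SVP moves the barrier, counted from the reactant at its lowest located minimum, by 0.1 kcal/mol: the two values count as about the same; both barriers are in electronic energy in the gas phase.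

What does a continuum around the molecule do? The calculation finds that going from the gas phase to a conductor-like polarizable continuum model of acetonitrile at B3LYP-D3(BJ)/def2-SVP, in electronic energy, lowers the barrier, counted from the reactant at its lowest located minimum, by 1.2 kcal/mol. For the next model, going from the gas phase to the SMD (solvation model based on density) continuum model of acetonitrile at B3LYP-D3(BJ)/def2-SVP, in electronic energy, moves the barrier, counted from the reactant at its lowest located minimum, by 0.6 kcal/mol: the two values count as about the same. For the third, going from the gas phase to a conductor-like polarizable continuum model of toluene at B3LYP-D3(BJ)/def2-SVP, in electronic energy, moves the barrier, counted from the reactant at its lowest located minimum, by 0.6 kcal/mol: the two values count as about the same. For the fourth, going from the gas phase to the SMD (solvation model based on density) continuum model of toluene at B3LYP-D3(BJ)/def2-SVP, in electronic energy, moves the barrier, counted from the reactant at its lowest located minimum, by 0.0 kcal/mol: the two values count as about the same.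

Where does the step lead? The step has a reaction energy of 1.3 kcal/mol at B3LYP-D3(BJ)/def2-SVP in the gas phase, in electronic energy, between the minima at the two ends of the path. It also has a reaction energy of -11.9 kcal/mol at ωB97M-V/def2-TZVP//B3LYP-D3(BJ)/def2-SVP in the gas phase, in electronic energy, between the minima at the two ends of the path.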